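`CC(=O)c1cccc([C:7]#[N+:2][S-:8])c1.Cl[C:9]#[CH:6]>>CC(=O)c1cccc(-[c:7]2[n:2][s:8][cH:6][c:9]2Cl)c1`

`CC(=O)c1cccc([C:7]#[N+:2][S-:8])c1.Br[C:9]#[CH:6]>>CC(=O)c1cccc(-[c:7]2[n:2][s:8][cH:6][c:9]2Br)c1`

Read from left to right, both reactions drawn here are of one class: each is a 1,3-dipolar cycloaddition of a nitrile sulfide to an alkyne.

Common to the chloro member and the bromo member is the nitrile sulfide: a benzene ring that carries an acetyl group and, meta to that group, a chain of three atoms. In this chain C7 is bonded to the benzene ring and joined to N2 by a triple bond, N2 bears a formal positive charge, and S8 bears a formal negative charge. The partner in each reaction is an alkyne with a triple bond between C9 and C6, and C6 carries a hydrogen. The bonds that change as drawn are also common to both: C7-C9 forms and S8-C6 forms, while no bond is drawn as breaking. C7-N2 and C9-C6, triple in the reactants, stand in the product as bonds of the new ring. The one group that differs sits on C9: a chlorine atom in the chloro member, a bromine atom in the bromo member. It therefore stands directly on a reacting atom, one end of the new bond C7-C9. The acetyl group lies further off, on the benzene ring. Each product is an isothiazole with a five-membered ring. Around that ring run C7, N2, S8, C6 and C9; C7 bears the acetyl-substituted benzene ring, C6 its hydrogen, and C9 the halogen atom.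

Gaps of 1.0 kcal/mol or less are left uncalled; the energies at both levels rest on the geometries optimised at B3LYP-D3(BJ)/def2-SVP; all barriers here are electronic energies in the gas phase; the two barriers have the same kind of zero: the separated molecules. At B3LYP-D3(BJ)/def2-SVP the barrier is 7.7 kcal/mol for the chloro member and 6.9 kcal/mol for the bromo member; the gap, 0.8 kcal/mol, is too close to call. For the chloro member the barrier at B3LYP-D3(BJ)/def2-TZVP is 10.2 kcal/mol, for the bromo member it is 8.9 kcal/mol: the two lie 1.3 kcal/mol apart, and the bromo member has the lower barrier. The barriers move by +2.5 kcal/mol for the chloro member and by +2.0 kcal/mol for the bromo member between B3LYP-D3(BJ)/def2-SVP and B3LYP-D3(BJ)/def2-TZVP; the gap, the bromo member's barrier less the chloro member's, goes from -0.8 kcal/mol to -1.3 kcal/mol: a move of 0.5 kcal/mol. With 312 pairs of 247 reactions of this class counted, barriers move by 2.2 kcal/mol in the median, gaps by 0.2 kcal/mol, each taken without its sign; in eight of ten pairs the gap moves by 0.6 kcal/mol at most; among the 99 pairs with a called gap at B3LYP-D3(BJ)/def2-SVP the order is the same at B3LYP-D3(BJ)/def2-TZVP for 81, the other way round for none and too close to call for 18; this pair is among those counted. With a further pair of the class in view, the gap at B3LYP-D3(BJ)/def2-SVP carries over to B3LYP-D3(BJ)/def2-TZVP as it is, within 0.6 kcal/mol in eight cases of ten; a barrier by itself moves by 2.2 kcal/mol in the median, at least twice as far as a gap (0.2 kcal/mol); these numbers are on the change of level alone, not on how true either level is. This pair's own move of the gap, 0.5 kcal/mol, lies within the 0.6 kcal/mol that covers eight cases of ten; at B3LYP-D3(BJ)/def2-SVP the two are too close to call; at B3LYP-D3(BJ)/def2-TZVP the bromo member has the lower barrier.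

How often such an estimate holds was counted on some computed cases of the class; for further cases it may hold less often.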